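Bonds to make and break in `[H]/N=C(/C)C[C:1](=O)/[NH+:8]=[C-:9]/C>>[H]/N=C(/C)C[C:1](=O)/[C:9](C)=[N:8]/[H]`: C1-C9 forms, C1-N8 breaks. In this step a carbon-carbon bond forms and a carbon-nitrogen bond breaks; the steps of its class, steps that start from one molecule, taken from a public data set and computed anew, all share this pattern of bonds between the same elements. In the steps of one class the same bonds change and the same ones share an atom; the members have at most 10 non-hydrogen atoms.

The reactant is one open chain, neutral overall, with two formal charges in it. C1 is a carbonyl carbon with three partners: its oxygen, a methylene group and N8. N8 carries one hydrogen and the formal plus charge, and a double bond joins it to C9. C9 carries the formal minus charge and a methyl group, and it has two bonded partners in all. Beyond the methylene group stands a carbon with a methyl group of its own and a double bond to an imine nitrogen bearing a hydrogen. C1, N8 and C9 are three neighbours in a row, with N8 between the other two, and C1 and C9 share no bond in the reactant. At the saddle point these reacting atoms form a ring of three atoms. The product is a neutral chain with a ketone and two imine groups. New in it is the C1-C9 bond, which puts the carbonyl carbon directly on C9. C9 now bears C1, its methyl group and N8, while N8 bears C9 and its hydrogen, with both formal charges gone.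

Gas phase, electronic energies, barriers from the minimum at the reactant end of the path; the geometries come from B3LYP-D3(BJ)/def2-SVP. From B3LYP-D3(BJ)/def2-SVP to ωB97M-V/def2-TZVP this step's barrier goes from 30.1 kcal/mol to 29.3 kcal/mol: by -0.8 kcal/mol. The class's own record, 155 steps computed alike: a median move of +0.3 kcal/mol, eight of ten from -5.1 kcal/mol to +6.3 kcal/mol: this step lies inside that span. A small median move, +0.3 kcal/mol: the allowance is what to mind; what carries over to a next step computed alike is the barrier at B3LYP-D3(BJ)/def2-SVP plus the class's median, with an allowance of 6.0 kcal/mol, as an estimate of the barrier at ωB97M-V/def2-TZVP: the sum lay that near in eight of ten or more of the steps counted. If nothing is added, this step's barrier at B3LYP-D3(BJ)/def2-SVP is 0.8 kcal/mol off the one at ωB97M-V/def2-TZVP; with the median added the sum reads 30.4 kcal/mol and misses by 1.1 kcal/mol: within the allowance; here the barrier at B3LYP-D3(BJ)/def2-SVP taken as it is lies nearer than the sum. This step belongs to the 155 steps counted.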